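`C=C/[CH:8]=[N+:3](/C)[CH2-:4].c1ccc([C:9]#[CH:6])nc1`

The question is which computed quantity changes along with the barrier when one group on C9 is varied in a single kind of cycloaddition.

Take the 2-pyridyl member as drawn, `C=C/[CH:8]=[N+:3](/C)[CH2-:4].c1ccc([C:9]#[CH:6])nc1>>C=C[C@H:8]1[N:3](C)[CH2:4][CH:6]=[C:9]1c1ccccn1`. In the partner that all eight members share, C8 carries a vinyl group and a hydrogen, N3 carries a methyl group and a formal positive charge, and C4 is a methylene end with a formal negative charge. In the alkyne, C6 carries a hydrogen and C9 carries the group that varies. Two bonds form, C8-C9 and C4-C6, and none is drawn as breaking. C8-N3 drops to a single bond. C9-C6 is drawn as a triple bond on the left of the arrow and as a double bond in the product, `C=C[C@@H:8]1[C:9](c2ccccn2)=[CH:6][CH2:4][N:3]1C`. The formal charges of the shared partner are gone on the product side, where N3 is a neutral ring nitrogen between C8 and C4. At the transition state the reacting atoms form a ring of five atoms, in every member.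

What differs sits directly on a reacting atom: the group on C9, the alkyne carbon that becomes bonded to C8. The vinyl group on C8 and the hydrogen on C6 stay the same throughout. The members can be sorted by the atom bound to C9. In four of them it is carbon. In the 2-pyridyl alkyne, `[CH:6]#[C:9]c1ccccn1`, that carbon belongs to a ring and has the ring nitrogen as its neighbour. In the hydroxymethyl alkyne, `[CH:6]#[C:9]CO`, it carries an oxygen. In the cyclopropyl alkyne, `[CH:6]#[C:9]C1CC1`, it belongs to a ring of three carbons. In the ethyl alkyne, `[CH:6]#[C:9]CC`, it is a methylene carbon. In the methoxy alkyne, `[CH:6]#[C:9]OC`, oxygen is bound to C9, and in the methylthio alkyne, `C#CSC`, sulfur. The chloro alkyne, `C#CCl`, and the bromo alkyne, `C#CBr`, have a halogen there. Ring size at the transition state gives no grouping, and the bound atom gives three kinds of member plus the two halogens.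

How high are the barriers? Unless something else is named, barriers are counted from the separated molecules and given in electronic energy, in the gas phase, at ωB97M-V/def2-TZVP//B3LYP-D3(BJ)/def2-SVP. The lowest barrier in electronic energy above the separated molecules at ωB97M-V/def2-TZVP//B3LYP-D3(BJ)/def2-SVP in the gas phase in the series is -3.1 kcal/mol, for the 2-pyridyl member. The calculation also gives a barrier for the hydroxymethyl member of -0.9 kcal/mol in electronic energy above the separated molecules at ωB97M-V/def2-TZVP//B3LYP-D3(BJ)/def2-SVP in the gas phase. Among the remaining members, the barrier in electronic energy above the separated molecules at ωB97M-V/def2-TZVP//B3LYP-D3(BJ)/def2-SVP in the gas phase for the methylthio member, -1.9 kcal/mol, is lower than that for the cyclopropyl member, 1.8 kcal/mol. Turning to the oxygen-bound group and one halogen, the barrier in electronic energy above the separated molecules at ωB97M-V/def2-TZVP//B3LYP-D3(BJ)/def2-SVP in the gas phase for the bromo member, -0.3 kcal/mol, is lower than that for the methoxy member, 1.0 kcal/mol. In the remaining pair, the barrier in electronic energy above the separated molecules at ωB97M-V/def2-TZVP//B3LYP-D3(BJ)/def2-SVP in the gas phase for the chloro member, 0.4 kcal/mol, is lower than that for the ethyl member, 1.8 kcal/mol. The series covers a range of 4.9 kcal/mol between the lowest and the highest value of the barrier in electronic energy above the separated molecules at ωB97M-V/def2-TZVP//B3LYP-D3(BJ)/def2-SVP in the gas phase in the series. A second span is a range of 8.6 kcal/mol between the lowest and the highest value of the barrier in electronic energy above the separated molecules at B3LYP-D3(BJ)/def2-SVP in the gas phase in the series.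

How far have the two new bonds come at the transition state? By bond order is meant the Wiberg bond order in the IAO basis, by charge the IAO charge, at B3LYP-D3(BJ)/def2-SVP. The transition state is early in all eight members. For three of the groups bound through carbon, the two forming bonds have made 15% of their change in bond order on average at the transition state of the 2-pyridyl member; the two forming bonds have made 19% of their change in bond order on average at the transition state of the hydroxymethyl member; the two forming bonds have made 21% of their change in bond order on average at the transition state of the cyclopropyl member. The member still open in that grouping and the oxygen-bound one come next: the two forming bonds have made 21% of their change in bond order on average at the transition state of the ethyl member, and the two forming bonds have made 19% of their change in bond order on average at the transition state of the methoxy member. With sulfur and the halogens on C9, the two forming bonds have made 16% of their change in bond order on average at the transition state of the methylthio member; the two forming bonds have made 17% of their change in bond order on average at the transition state of the chloro member; the two forming bonds have made 16% of their change in bond order on average at the transition state of the bromo member.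

What about the charge on the atom that carries the group? The reactant end shows C9 with a charge of 0.16 e at the reactant end of the path for the methoxy member, C9 with a charge of -0.21 e at the reactant end of the path for the methylthio member and C9 with a charge of -0.17 e at the reactant end of the path for the bromo member. The calculation places there C9 with a charge of -0.10 e at the reactant end of the path for the chloro member and C9 with a charge of -0.05 e at the reactant end of the path for the hydroxymethyl member. For the other three groups bound through carbon, the reactant end has C9 with a charge of -0.03 e at the reactant end of the path for the 2-pyridyl member, C9 with a charge of -0.02 e at the reactant end of the path for the cyclopropyl member and C9 with a charge of -0.02 e at the reactant end of the path for the ethyl member. Across the series the barrier in electronic energy above the separated molecules at ωB97M-V/def2-TZVP//B3LYP-D3(BJ)/def2-SVP in the gas phase shows no usable straight-line relation with the charge on C9 at the reactant end of the path. The same atom can then be followed to the saddle point, in rising order of the charge on C9 at the transition state: the methylthio member, -0.25 e; the bromo member, -0.21 e; the chloro member, -0.14 e; the hydroxymethyl member, -0.09 e; the 2-pyridyl member, -0.06 e, and the cyclopropyl member, -0.06 e, and the ethyl member, -0.06 e, about the same; the methoxy member, 0.12 e. Does the charge on C9 at the transition state go along with the barrier?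

Among the eight members, in fourteen of the nineteen pairs that differ in both, the lower barrier in electronic energy above the separated molecules at ωB97M-V/def2-TZVP//B3LYP-D3(BJ)/def2-SVP in the gas phase goes with the more negative charge on C9 at the transition state, in the other five with the more positive: the two do not go one way together; in two further pairs the barrier differs though that charge does not.

Now the reaction energies. For the two halogen members, the calculation arrives at a reaction energy of -90.1 kcal/mol in electronic energy between the separate, relaxed molecules of the two sides at ωB97M-V/def2-TZVP//B3LYP-D3(BJ)/def2-SVP in the gas phase for the chloro member and a reaction energy of -89.5 kcal/mol in electronic energy between the separate, relaxed molecules of the two sides at ωB97M-V/def2-TZVP//B3LYP-D3(BJ)/def2-SVP in the gas phase for the bromo member. The members bound through oxygen and sulfur come to a reaction energy of -92.5 kcal/mol in electronic energy between the separate, relaxed molecules of the two sides at ωB97M-V/def2-TZVP//B3LYP-D3(BJ)/def2-SVP in the gas phase for the methoxy member and a reaction energy of -84.7 kcal/mol in electronic energy between the separate, relaxed molecules of the two sides at ωB97M-V/def2-TZVP//B3LYP-D3(BJ)/def2-SVP in the gas phase for the methylthio member. Among the groups bound through carbon, a reaction energy of -85.2 kcal/mol in electronic energy between the separate, relaxed molecules of the two sides at ωB97M-V/def2-TZVP//B3LYP-D3(BJ)/def2-SVP in the gas phase for the 2-pyridyl member stands beside a reaction energy of -83.9 kcal/mol in electronic energy between the separate, relaxed molecules of the two sides at ωB97M-V/def2-TZVP//B3LYP-D3(BJ)/def2-SVP in the gas phase for the hydroxymethyl member. The remaining two have a reaction energy of -82.1 kcal/mol in electronic energy between the separate, relaxed molecules of the two sides at ωB97M-V/def2-TZVP//B3LYP-D3(BJ)/def2-SVP in the gas phase for the cyclopropyl member and a reaction energy of -82.0 kcal/mol in electronic energy between the separate, relaxed molecules of the two sides at ωB97M-V/def2-TZVP//B3LYP-D3(BJ)/def2-SVP in the gas phase for the ethyl member. Does the reaction energy go along with the barrier?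

Among the eight members, in eleven of the twenty pairs that differ in both, the lower barrier in electronic energy above the separated molecules at ωB97M-V/def2-TZVP//B3LYP-D3(BJ)/def2-SVP in the gas phase goes with the lower reaction energy between the separate, relaxed molecules of the two sides, in the other nine with the higher: the two do not go one way together; in one further pair the barrier differs though the reaction energy does not.

The next quantity is how evenly the two new bonds change. With oxygen and the halogens on C9, the optimised structures have a synchronicity of 0.96 at the transition state of the methoxy member, a synchronicity of 0.88 at the transition state of the chloro member and a synchronicity of 0.88 at the transition state of the bromo member. Three of the groups bound through carbon have a synchronicity of 0.75 at the transition state of the hydroxymethyl member, a synchronicity of 0.72 at the transition state of the cyclopropyl member and a synchronicity of 0.76 at the transition state of the ethyl member. The two members still open here have a synchronicity of 0.69 at the transition state of the methylthio member and a synchronicity of 0.49 at the transition state of the 2-pyridyl member. Which of the two new bonds has come further? Bond by bond, C4-C6 and C8-C9 are about equally far along at the transition state of the methoxy member, and at the transition state of the chloro member, C4-C6 and C8-C9 are about equally far along. Likewise, at the transition state of the bromo member, C4-C6 and C8-C9 are about equally far along. The ring-bearing group on C9 gives a case of its own: at the transition state of the 2-pyridyl member, C4-C6 is further along than C8-C9.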